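`COC(=O)[C:3]1=[C:7](c2ccccc2F)[N:10](C)[C:5](=[O:1])[C:6]1=[O:9]>>COC(=O)[C:3](/[C:7](c1ccccc1F)=[N:10]/C)=[C:6]=[O:9].[C-:5]#[O+:1]`

`COC(=O)[C:3]1=[C:7](c2ccccn2)[N:10](C)[C:5](=[O:1])[C:6]1=[O:9]>>COC(=O)[C:3](/[C:7](c1ccccn1)=[N:10]/C)=[C:6]=[O:9].[C-:5]#[O+:1]`

Each of the two reactions drawn here, read from left to right, is a loss of carbon monoxide from a pyrrole-2,3-dione to an imidoylketene.

One change separates the structures: the 2-fluorophenyl member has a 2-fluorophenyl group on C7, the 2-pyridyl member a 2-pyridyl group there. Everything else is shared. Each starting molecule is a five-membered ring, read around as C3, C7, N10, C5, C6. C3 and C7 are joined by the ring's carbon-carbon double bond. N10 carries a methyl group and C3 a methyl ester. C5 is a carbonyl carbon with O1, C6 a carbonyl carbon with O9, and those two carbonyl carbons are bonded to each other.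

Two bonds break: N10-C5 and C5-C6. No new bond forms. The ring opens and C5 leaves with O1. What remains is an open chain running N10, C7, C3, C6, O9. In that chain, N10-C7 rises to a double bond, C3-C7 drops to a single bond, and C6-C3 rises to a double bond; in the departing carbon monoxide, C5-O1 rises to a triple bond.

The changed group is on C7, which is in neither broken bond. C7 sits next to N10, an atom that loses a bond, and C7's own bonds to N10 and C3 are two of those that change order. The fluorine of one group and the ring nitrogen of the other are further off, the nitrogen one atom beyond the ring carbon attached to C7 and the fluorine an atom further still.

Products, for each member: carbon monoxide, and an imidoylketene with the imine at C7 and N10, the ketene at C3, C6 and O9, and the ester still on C3.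

Electronic energy and the level B3LYP-D3(BJ)/def2-SVP hold for every barrier here; no structure is optimised anew in the solvent model: the geometries are the gas-phase ones; which barrier is the lower is said only for gaps over 1.0 kcal/mol; the two barriers have one kind of zero: the reactant at its lowest located minimum.

The 2-fluorophenyl member comes to a barrier of 45.4 kcal/mol in the gas phase, the 2-pyridyl member to one of 46.7 kcal/mol, a gap of 1.3 kcal/mol with the 2-fluorophenyl member as the lower.

In a conductor-like polarizable continuum model of toluene the calculation gives 48.7 kcal/mol for the 2-fluorophenyl member and 49.1 kcal/mol for the 2-pyridyl member: 0.4 kcal/mol apart, and so too close to call.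

Between the gas phase and the conductor-like model of toluene the two barriers move by +3.3 kcal/mol (the 2-fluorophenyl member) and +2.4 kcal/mol (the 2-pyridyl member); the gap, the 2-pyridyl member's barrier less the 2-fluorophenyl member's, goes from +1.3 kcal/mol to +0.4 kcal/mol: a move of 0.9 kcal/mol.

Across 202 counted pairs of 139 reactions in this class, 2.7 kcal/mol is the median size of a barrier's move and 0.4 kcal/mol that of a gap's; eight of ten gaps move by 0.9 kcal/mol or less; counted over the 139 pairs whose gap is called in the gas phase: the same order in the conductor-like model of toluene in 134, the other order in none, too close to call in 5; this pair is among those counted.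

Should a further pair of this class come up, the estimate of the gap in the conductor-like model of toluene is the gap in the gas phase, to within 0.9 kcal/mol in eight cases of ten; the barriers themselves move at least twice as far: 2.7 kcal/mol in the median against 0.4 kcal/mol; how true the continuum model is lies outside these numbers.

This pair's gap moves by 0.9 kcal/mol, within the 0.9 kcal/mol that eight of ten keep; the order of the two is called in the gas phase and too close to call in the conductor-like model of toluene.

How often such an estimate holds was counted on some computed cases of the class; for further cases it may hold less often.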